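I look at `Brc1ccc([CH2:9]/[CH:8]=[CH:3]\[CH:4]=[CH:5]/[CH:1]=[CH2:10])cc1>>Brc1ccc(/[CH:9]=[CH:8]/[CH:3]=[CH:4]\[CH:5]=[CH:1]/[CH3:10])cc1` and go straight to the two ends of the chain: C9 carries a para-bromophenyl group and two hydrogens, one of them named H9, and C10 is a methylene end with two hydrogens and a double bond to C1. As drawn, from left to right, this step is a [1,7]-sigmatropic hydrogen shift. The reactant is a bromoarene with a chain of seven carbons attached to the ring, and the bromine stands para to C9. Going out along the chain from the ring, C9 is a saturated carbon joined by a single bond to C8. Then come the double bond C8-C3, the single bond C3-C4, the double bond C4-C5, the single bond C5-C1 and the double bond C1-C10. That is three double bonds in a row, alternating with single bonds. C8-C3 and C4-C5 are both drawn cis. C8, C3, C4, C5 and C1 each carry one hydrogen and sit in the chain with their two carbon neighbours. H9-C9 breaks and H9-C10 forms. In the same step C8-C3 drops to a single bond, C4-C5 drops to a single bond and C1-C10 drops to a single bond, while C9-C8 rises to a double bond, C3-C4 rises to a double bond and C5-C1 rises to a double bond. The product has a new methyl group at C10, on a single bond to C1. C9 now bears the aryl ring, one hydrogen and a trans double bond to C8, and the new double bonds C3-C4 and C5-C1 are drawn cis. On geometries from B3LYP-D3(BJ)/def2-SVP throughout: electronic energies in the gas phase, with barriers from the reactant at its lowest located minimum. From B3LYP-D3(BJ)/def2-SVP to B3LYP-D3(BJ)/def2-TZVP this step's barrier goes from 18.1 kcal/mol to 20.3 kcal/mol: by +2.2 kcal/mol. Over 151 steps of the class, computed alike, that change has a median of +2.1 kcal/mol; its middle eight tenths run from +1.8 kcal/mol to +2.7 kcal/mol: this step lies inside that span. In eight of ten or more of these steps the class's median, added to the barrier at B3LYP-D3(BJ)/def2-SVP, gave the barrier at B3LYP-D3(BJ)/def2-TZVP to within 0.6 kcal/mol: on a next step of the class computed alike allow for that much. For this step the sum is 20.2 kcal/mol and the barrier at B3LYP-D3(BJ)/def2-TZVP 20.3 kcal/mol: 0.1 kcal/mol apart, within the allowance.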